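Which bonds have to be made and broken in `CC(C)(C)[C:9](/[CH:3]=[CH:8]\[CH:6]=[CH2:4])=[O:7]>>CC(C)(C)[C:9]1=[CH:3][CH:8]=[CH:6][CH2:4][O:7]1`, and what can I carry from this step to the next one of its kind?

The one bond to be made is C4-O7. As drawn, from left to right, this step is a 6 pi electrocyclic ring closure.

The molecule on the left is an open chain. C9 is a ketone carbon: it holds O7 in a double bond, a tert-butyl group on one side and C3 on the other. C3 and C8 share a double bond, drawn with C9 and C6 on one side of it. C8 is joined to C6 by a single bond, and C6 shares a double bond with C4, a methylene group. The molecule on the right is a six-membered ring with one oxygen atom in it. Its ring runs O7, C9, C3, C8, C6, C4 and back to O7. The new bond C4-O7 joins the methylene end to the oxygen. No bond is broken outright, and no atom leaves its partner. C9-O7 drops to a single bond, C8-C3 drops to a single bond, and C4-C6 drops to a single bond. C3-C9 rises to a double bond, and C6-C8 rises to a double bond. C4 carries two hydrogens, C3, C8 and C6 one each, and O7 none.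

All energies are electronic energies in the gas phase; a reaction energy is the difference between the reactant and the product, each at its lowest located minimum; the geometries come from B3LYP-D3(BJ)/def2-SVP and stay the same at both levels. From B3LYP-D3(BJ)/def2-SVP to B3LYP-D3(BJ)/def2-TZVP this step's reaction energy goes from -0.3 kcal/mol to 2.0 kcal/mol: the reaction energy shifts by +2.3 kcal/mol; so the reaction energy changes sign with the level. Among the 178 steps counted for this class, the median shift is +2.9 kcal/mol, with eight of ten between +2.0 kcal/mol and +3.5 kcal/mol; among those counted, this step lies inside that span. Given a further step of the class, add 2.9 kcal/mol to its reaction energy at B3LYP-D3(BJ)/def2-SVP to estimate the one at B3LYP-D3(BJ)/def2-TZVP, usually to within 0.9 kcal/mol, that span's farthest reach from its median; that margin is on the change of level alone. On this step: -0.3 kcal/mol plus 2.9 kcal/mol gives 2.6 kcal/mol, against 2.0 kcal/mol at B3LYP-D3(BJ)/def2-TZVP, 0.6 kcal/mol away, inside the margin.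

How often such an estimate holds was counted on some computed cases of the class; for further cases it may hold less often.

With the geometries unchanged, a better level, ωB97M-V/def2-TZVP, gives this step a reaction energy of -2.7 kcal/mol. In electronic energy the step is therefore downhill, not uphill.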